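Bonds first: in `COC(=O)[C@]1(NC(C)=O)C[C@H:7]2[C:9](=O)[O:5][C@@H:2]1[CH:3]=[CH:6]2>>O=[C:9]=[O:5].COC(=O)[C@]1(NC(C)=O)C[CH:7]=[CH:6][CH:3]=[CH:2]1`, C7-C9 breaks and C2-O5 breaks, and the piece cut out leaves the molecule as carbon dioxide. The reactant is built on a six-membered carbon ring with a cyclic ester link running across it. That link starts at the ring carbon C7, passes through the carbonyl carbon C9 and the oxygen O5, and ends at the ring carbon C2. Going round one side of the carbon ring from C2, the path runs through C3 and C6 back to C7, and C3 and C6 share a double bond. Going round the other side from C2, it meets a quaternary carbon and then a methylene carbon joined to C7. The quaternary carbon sits right next to C2 and carries a methyl ester group and an acetamido group. C2 and C7 each carry one hydrogen. The departing carbon dioxide consists of C9, O5 and the carbonyl oxygen on C9, and O5-C9 rises to a double bond. The other product is a six-membered carbon ring with two double bonds in it. There, C7-C6 and C3-C2 each rise to a double bond, and C6-C3 drops to a single bond. C7 now bears its hydrogen, the methylene carbon and C6, while C2 bears its hydrogen, the quaternary carbon and C3.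

The numbers of 30 reactions of our own computing, each, as drawn, a retro-Diels-Alder loss of carbon dioxide from the bicyclic adduct of a 2-pyrone and an alkene, stand together on a card (a summary in numbers, counted over reactions of one class) of this reaction's class; without exception they start from the adduct of 2-pyrone or methyl 2-pyrone-5-carboxylate and a 1,1-disubstituted alkene. At ωB97M-V/def2-TZVP//B3LYP-D3(BJ)/def2-SVP in the gas phase, all energies are electronic; a barrier counts from the minimum at the reactant end of the path. From 35.9 kcal/mol to 39.7 kcal/mol run the middle eight tenths of the card's barriers; the median of all is 38.0 kcal/mol. For a member left out, the estimate by the others' median lies 1.2 kcal/mol from its calculated barrier on the mean; it comes within two kcal/mol for 80% of the members. Without this reaction in the count the card's median, its estimate, is 38.1 kcal/mol. This reaction's barrier from the calculation itself is 37.8 kcal/mol. This barrier lies inside the span in which eight of ten of the card's barriers lie. The estimate missed by 0.3 kcal/mol, too high; that is smaller than the card's mean error of 1.2 kcal/mol. At the saddle point, for C7-C9 eight of ten of the card's reactions have 1.77 Å to 1.84 Å, the card estimates 1.82 Å, and the calculation gives 1.75 Å; for C2-O5 eight of ten of the card's reactions have 2.11 Å to 2.23 Å, the card estimates 2.16 Å, and the calculation gives 2.22 Å.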